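The reactant is a small chain: an ethyl group bonded to a positively charged nitrogen that also carries an anionic oxygen and is doubly bonded to a second nitrogen bearing a hydroxyl group. In the product the ethyl group sits on that oxygen. The labelled reaction is `C[CH2:6]/[N+:2]([O-:7])=[N:8]\O>>C[CH2:6][O:7]/[N:2]=[N:8]/O`. As drawn, C6-O7 forms and C6-N2 breaks.

The IAO charges on the labelled atoms, at B3LYP-D3(BJ)/def2-SVP, in e, each at the reactant end of the path, at the transition state and at the product end: N2 0.38, 0.12, 0.00; C6 -0.17, -0.01, -0.02; O7 -0.44, -0.44, -0.26; N8 -0.09, -0.05, 0.01.

N2 is the nitrogen drawn with the formal positive charge, placed between the ethyl group, the oxide oxygen and the second nitrogen; on the way to the transition state N2 has become more negative by 0.26 e: the largest such shift among the labelled atoms. C6 is the methylene carbon of the ethyl group, attached to a methyl group and, in the reactant, to the charged nitrogen; on the way to the transition state C6 has become more positive by 0.16 e: the largest such shift among the labelled atoms.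

Once more in the order reactant end of the path, transition state, product end, the bonds that change have these Wiberg orders (IAO basis, at B3LYP-D3(BJ)/def2-SVP): C6-O7 0.06, 0.32, 0.93; C6-N2 0.90, 0.39, 0.01; O7-N2 1.37, 1.24, 1.05; N2-N8 1.49, 1.66, 1.80.

The methylene carbon exchanges its nitrogen neighbour for the adjacent oxygen, and the three atoms C6, N2 and O7 form a ring at the transition state, with the nitrogen-nitrogen bond lying outside it. In the calculation, among the bonds that form or break the one furthest along at the transition state is C6-N2, which breaks, at 57% of its change in bond order; the one least far along is C6-O7, which forms, at 29%. C6-N2 makes up 55% of the stretching of the two forming and breaking bonds in the transition state's imaginary mode (791i cm-1): the largest share. Reactant end of the path, transition state, product end: in that order, the sum of the Wiberg orders of the changing bonds that end at one atom: N2 (C6-N2, O7-N2 and N2-N8): 3.76, 3.29, 2.86, the transition state's neither the lowest nor the highest of the three by as much as 0.10; C6 (C6-O7 and C6-N2): 0.96, 0.71, 0.94, the transition state's the lowest of the three.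

For this migration of the ethyl group from nitrogen to oxygen the calculation gives a barrier in electronic energy above the minimum at the reactant end of the path at ωB97M-V/def2-TZVP//B3LYP-D3(BJ)/def2-SVP in the gas phase that comes to 64.4 kcal/mol.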